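`COC(=O)[C@H:2]1[CH2:4][C@@H:3]2[CH:6]=[CH:11][C@H:1]1[CH:5]=[CH:10]2`

A: The ester group, a methyl ester, sits on C2, with its carbonyl carbon bonded directly to that ring carbon. C2 is bonded to the bridgehead C1, and next to C2 stands C4, a methylene end bonded to the other bridgehead, C3.

B: And the rest of the cage?

A: Two further bridges link C1 and C3, each drawn with a double bond: C6-C11 and C5-C10. C11 and C5 stand on C1, while C6 and C10 stand on C3. Any two of the three bridges close a six-membered ring with C1 and C3.

B: What does the step do to that cage?

A: As drawn, it is `COC(=O)[C@H:2]1[CH2:4][C@@H:3]2[CH:6]=[CH:11][C@H:1]1[CH:5]=[CH:10]2>>COC(=O)[CH:2]=[CH2:4].[cH:3]1[cH:6][cH:11][cH:1][cH:5][cH:10]1`.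

B: One reactant and two products. Which bonds have to go?

A: C1-C2 and C3-C4 break. These are the two bonds that hold the saturated bridge to the bridgeheads. That bridge leaves with its ester group as `[CH2:4]=[CH:2]C(=O)OC`, and C2-C4 rises to a double bond.

B: What is left of the cage?

A: The carbons C1, C5, C10, C3, C6 and C11, in that order around the ring, make up `c1ccccc1`. Every ring bond of this product already stands in the reactant.

B: So C3-C6, C3-C10, C11-C1 and C1-C5, drawn single in the reactant, gain double-bond character?

A: Yes, and C6-C11 and C5-C10, drawn double in the reactant, become ring bonds of the product.

B: Do any hydrogens move?

A: None. C1, C2 and C3 each bear one hydrogen on both sides of the arrow, and C4 keeps its two. C1, C2 and C3 are drawn as stereocentres in the reactant, and neither product has one.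

B: How high is the barrier of this step?

A: Each number in a solvent rests on single points at the gas-phase geometries, in electronic energy at B3LYP-D3(BJ)/def2-SVP, and is set against the gas phase; the barrier is counted from the minimum at the reactant end of the path; up to 0.5 kcal/mol counts as about the same. The calculation finds for this step a barrier of 22.6 kcal/mol in the gas phase.

B: For acetonitrile, the conductor-like model lowers the barrier by 0.9 kcal/mol; SMD lowers it by 0.4 kcal/mol: the second counts as about the same as in the gas phase.

A: For toluene, the conductor-like model lowers the barrier by 0.5 kcal/mol; SMD lowers it by 0.1 kcal/mol: both count as about the same as in the gas phase.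

B: Acetonitrile and toluene leave the barrier about where the other does, 0.4 kcal/mol apart, both in the conductor-like model.

A: The charges are IAO charges. The labelled atoms are the carbons of the bicyclic core: the bridgeheads C1 and C3, the ester-bearing C2, the methylene C4, and the alkene carbons C5, C6, C10 and C11; at them C1-C2 and C3-C4 break, C2-C4 rises to a double bond, and C3-C6, C3-C10, C11-C1, C1-C5, C6-C11 and C5-C10 change their bond order. The labelled atoms bear about as much charge, whatever its sign, at the transition state as at the reactant end of the path. Of every 100 steps computed alike whose labelled atoms bear about as much charge, signs aside, at the transition state, acetonitrile in the conductor-like model lowers the barrier in 48, leaves it about the same in 35 and raises it in 17: this step is one of the 48 with the lower barrier; in SMD acetonitrile leaves this step's barrier about the same. This step's gas-phase barrier is better taken from ωB97M-V/def2-TZVP, which on the same geometries gives 30.0 kcal/mol.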